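`[H]/N=[c:5]1\[n:9][c:6](N)o[nH:8]1`

Four atoms carry this step: C5, N9, C6 and N8. At the saddle point they close a ring of four. I start from `[H]/N=[c:5]1\[n:9][c:6](N)o[nH:8]1` and I want `N=[C:5]=[N:9][C:6]1(N)O[NH:8]1`.

I read the reactant. It is a ring of five atoms. N8 bears a hydrogen and is bonded to C5 and to the ring oxygen. C5 holds the imine group outside the ring. N9 links C5 to C6. C6 holds the amino group and is bonded to the ring oxygen as well.

Now the product. N8 is bonded to C6. So N8-C6 forms. N8 has let go of C5. So N8-C5 breaks. N8, C6 and the oxygen now make a ring of three atoms. C6 keeps its amino group and keeps N9. C5 stands outside that small ring, in a chain with the imine nitrogen on one side and N9 on the other.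

In short, N8 walks from C5 to C6 across N9. That settles which bonds change. I commit to that and move on.

Next I need energies, and a convention for them. To fix it: what follows is electronic energy at B3LYP-D3(BJ)/def2-SVP in the gas phase wherever nothing else is named, with each barrier counted from the minimum at the reactant end of the path. The saddle point and both minima were optimised at that level, and the other two levels are single points on those geometries.

What remains open? How high is the barrier at each level? How much does the number move when the level changes, and which way?

I take the barriers before anything else. The calculation finds that with the saddle point and the minima on both sides kept as optimised at B3LYP-D3(BJ)/def2-SVP, the barrier in electronic energy above the minimum at the reactant end of the path in the gas phase comes to 73.2 kcal/mol at M06-2X/def2-TZVP, 72.6 kcal/mol at ωB97M-V/def2-TZVP and 69.8 kcal/mol at B3LYP-D3(BJ)/def2-SVP.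

The reaction energies come next, level by level. At the geometry's own level the calculation gives a reaction energy of 39.6 kcal/mol in electronic energy between the minima at the two ends of the path at B3LYP-D3(BJ)/def2-SVP in the gas phase. The next functional gives a reaction energy of 37.3 kcal/mol in electronic energy between the minima at the two ends of the path at M06-2X/def2-TZVP//B3LYP-D3(BJ)/def2-SVP in the gas phase. The third gives a reaction energy of 38.7 kcal/mol in electronic energy between the minima at the two ends of the path at ωB97M-V/def2-TZVP//B3LYP-D3(BJ)/def2-SVP in the gas phase.

Now the shifts of the barrier against the geometry's own level, in the same order. The calculation finds that going from B3LYP-D3(BJ)/def2-SVP to M06-2X/def2-TZVP//B3LYP-D3(BJ)/def2-SVP, in electronic energy in the gas phase, raises the barrier, counted from the minimum at the reactant end of the path, by 3.4 kcal/mol. For the other functional, going from B3LYP-D3(BJ)/def2-SVP to ωB97M-V/def2-TZVP//B3LYP-D3(BJ)/def2-SVP, in electronic energy in the gas phase, raises the barrier, counted from the minimum at the reactant end of the path, by 2.7 kcal/mol.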